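`C[C:5]#[N+:4][CH2-:7].CCO[C:8]#[CH:2]>>CCO[C:8]1=[CH:2][C:5](C)=[N:4][CH2:7]1`

`C[C:5]#[N+:4][CH2-:7].CS[C:8]#[CH:2]>>CS[C:8]1=[CH:2][C:5](C)=[N:4][CH2:7]1`

The pair shown is made of two reactions of a single class: each time, from left to right as drawn, a 1,3-dipolar cycloaddition of a nitrile ylide to an alkyne.

The single change between the two structures is the group on C8: an ethoxy group in the ethoxy member, a methylthio group in the methylthio member. In both members the left-hand side holds two separate molecules: the nitrile ylide, with the chain C5, N4, C7, and an alkyne with its triple bond between C2 and C8. The right-hand side holds one molecule. That molecule is a five-membered ring with one nitrogen atom. Two new bonds stand on the right-hand side, C5-C2 and C7-C8, and no bond breaks. C2-C8 is drawn triple on the left and double on the right; the carbon-nitrogen triple bond of the ylide appears as a double bond in the ring. On each side the changed group sits directly on an atom whose bonds change: C8 is the substituted end of the alkyne on the left, and a ring atom bonded to C7 and C2 on the right.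

The four numbers rest on the structures optimised at B3LYP-D3(BJ)/def2-SVP; only the level changes; the reaction energies stay electronic and in the gas phase; lower means more negative or less positive, and a lower member is named only where the two differ by more than 1.0 kcal/mol; right-hand side less left-hand side, taken between the separate, relaxed molecules of the two sides: that is either member's reaction energy.

The reaction energies at B3LYP/def2-SVP are -98.9 kcal/mol (the ethoxy member) and -90.8 kcal/mol (the methylthio member); the difference comes to 8.1 kcal/mol, and the lower value belongs to the ethoxy member.

At B3LYP-D3(BJ)/def2-SVP, -104.1 kcal/mol is computed as the reaction energy of the ethoxy member, -97.4 kcal/mol as that of the methylthio member: the ethoxy member is lower in reaction energy by 6.7 kcal/mol.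

Run the methylthio member's reaction forwards and the ethoxy member's backwards, on paper: the energy of that exchange is the methylthio member's reaction energy less the ethoxy member's.

On going from B3LYP/def2-SVP to B3LYP-D3(BJ)/def2-SVP the reaction energy of the ethoxy member shifts by -5.2 kcal/mol, the one of the methylthio member by -6.6 kcal/mol; the difference reads +8.1 kcal/mol at B3LYP/def2-SVP and +6.7 kcal/mol at B3LYP-D3(BJ)/def2-SVP and so changes by 1.4 kcal/mol.

From 305 reactions of this class 330 pairs were formed and counted: one reaction energy shifts by 7.0 kcal/mol and a pair's difference by 0.7 kcal/mol (median sizes); in eight pairs out of ten the difference changes by 1.4 kcal/mol at most; 218 pairs can be ranked at B3LYP/def2-SVP, and at B3LYP-D3(BJ)/def2-SVP the ranking is unchanged in 161, reversed in 1 and lost, as too close, in 56; the pairs counted for the class include this pair.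

If a pair is a new one of this class, the difference at B3LYP/def2-SVP is kept as the estimate at B3LYP-D3(BJ)/def2-SVP, with 1.4 kcal/mol either way covering eight cases out of ten; the ranking is kept in 161 of 218 ranked pairs; single reaction energies are shifted at least twice as much, 7.0 kcal/mol against 0.7 kcal/mol in the median; whether either level is right in itself, these counts do not say.

This pair: a change of 1.4 kcal/mol in the difference, within the 1.4 kcal/mol that covers eight pairs in ten; at B3LYP/def2-SVP as at B3LYP-D3(BJ)/def2-SVP, the lower reaction energy belongs to the ethoxy member.

How often such an estimate holds was counted on some computed cases of the class; for further cases it may hold less often.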